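`[nH:6]1[c:1]2[c:5](-[c:8]3[c:2]([O:3]C)ccc[cH:9]3)[c:4]([CH3:10])nn2c(=O)cc1COC`

I begin with the neighbours of the bond C5-C8. It joins a five-membered ring, fused to a six-membered ring with a carbonyl oxygen and a methoxymethyl group, to a benzene ring. Here is the drawing. `[nH:6]1[c:1]2[c:5](-[c:8]3[c:2]([O:3]C)ccc[cH:9]3)[c:4]([CH3:10])nn2c(=O)cc1COC` Next to the axis, C2 bears a methoxy group, C9 bears a hydrogen, C4 bears a methyl group and C1 belongs to a fused ring. I mark the labels I need: H10 on the methyl group, H9 on C9, H6 on the nitrogen bonded to C1, O3 on C2. The step is the passage of two linked aromatic rings through a common plane. Two edges meet in that passage. Going through the plane brings C4 past C9 and C1 past C2. Both energies and geometries are those of OrbMol v2, which is a neural network potential.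

The forecaster looked first at the five-membered ring and reasoned that its outward-splayed bonds held the groups on C4 and C1 further from the ortho positions of the aryl ring than a six-membered ring would. In the flat form, the methyl group on C4 faced H9, and the forecaster took that contact for the main cost, real but moderate. On the other edge, H6 faced O3, and this pairing seemed attractive, a hydrogen bond that would persist at the start and strengthen as the rings approached one plane. Conjugation between the two ring systems, the forecaster thought, helped the flat form a little further. The start was therefore placed at a moderate twist, short of perpendicular, where the methyl contact was relieved while H6 stayed near O3. The barrier was pictured as low, with the methyl cost partly paid back by the hydrogen bond and the conjugation.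

Now I open the calculation. The potential was built to copy ωB97M-V in def2-TZVPD. I read the geometry first. How far do the rings turn? The angle between the two ring planes goes from about 40° at the start to 1° in the transition state and to about 40° at the end. The guess for the twist at the start, 50°, lay about 10° too wide. Next I walk along both edges of the passage. Where C4 passes C9, the nearest approach is H10···H9 at 2.01 Å. On the edge where C1 faces C2, the closest contact at the transition state is H6···O3 at 1.75 Å. Two further readings go on my page. At the transition state C5-C8 comes to 1.49 Å; it is 1.47 Å at the start and 1.47 Å at the end. The angle C1-C5-C8 reads 132° in the transition structure, against 129° at the start and 130° at the end. The energies come next. Values are gas-phase electronic energy, counted from the first minimum, if nothing else is said. I read a climb of 5.4 kcal/mol in electronic energy to the saddle point. One starting conformer lies behind the barrier. For the barrier in electronic energy the guess came to 3.0 kcal/mol, 2.4 kcal/mol too low. My page also takes 6.9 kcal/mol as the free energy of activation at 298 K (low modes after Grimme). How do the two ends compare? The end lies at 0.7 kcal/mol in electronic energy against the start, which counts as level. In free energy at 298 K, the end minus the start is 0.5 kcal/mol. One limit stays in my mind. Only this passage was computed, not the one that brings C4 past C2.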